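On seeing `[CH2:7]=[NH+:2][CH2-:3].C[C:1](C1CCC1)=[CH2:8]>>C[C@@:1]1(C2CCC2)[CH2:3][NH:2][CH2:7][CH2:8]1` the forecaster thought that a very reactive dipole would be meeting an unactivated alkene. Before we follow that thought, read the drawing with me. The step drawn here, read from left to right, is a 1,3-dipolar cycloaddition of an azomethine ylide to an alkene. Partner A is `[CH2:7]=[NH+:2][CH2-:3]`, which bears N2, C3 and C7, and partner B is `[CH2:8]=[C:1](C)C1CCC1`, which bears C1 and C8.

What do you see in partner A? N2 carries the positive charge and is double-bonded to C7, and C3 beside it carries the negative charge. In partner B, C1 is double-bonded to the terminal methylene C8, and C1 also bears a methyl group and a cyclobutyl ring. Which bonds must form? There are two, C7-C8 and C3-C1, and they close a five-membered ring of C1, C3, N2, C7 and C8. In the product, C7-N2 has dropped to a single bond, and so has C8-C1. C1 ends up with four carbon neighbours.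

Now follow the forecaster, as you would with no computer at hand. How high should the barrier be? The forecaster reasoned that the controlling interaction would be donation from partner A into the empty pi orbital of partner B. It thought the methyl and cyclobutyl groups would raise that accepting orbital and make the climb harder than with an alkene bearing a carbonyl or cyano group. It expected the reactivity of the unsubstituted dipole to keep the barrier in check all the same.

What about the two forming bonds? The forecaster reasoned that C7-C8 should be the shorter one at the transition state because C8 should have the larger orbital coefficient for accepting electrons, a premise that is probably mistaken, since alkyl groups usually put that larger coefficient on the carbon that bears them, here C1. It expected C3-C1 to stay longer because C1 would be turning into a quaternary centre. And where on the path should the transition state lie? The forecaster concluded that it should be early because the dipole would be so reactive and the forming bonds would still be long.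

Time to turn to the calculation: here the level is ωB97M-V/def2-TZVP//B3LYP-D3(BJ)/def2-SVP in the gas phase, energies are told in electronic energy and a barrier is measured from the separated molecules, save where something else is named. How high is the climb? The computed path gives a barrier that comes to 2.3 kcal/mol in electronic energy above the separated molecules at ωB97M-V/def2-TZVP//B3LYP-D3(BJ)/def2-SVP in the gas phase. The blind forecast of 11.0 kcal/mol for the barrier in electronic energy above the separated molecules at ωB97M-V/def2-TZVP//B3LYP-D3(BJ)/def2-SVP in the gas phase was 8.7 kcal/mol too high.

What does it cost each partner to reach that point? The electronic distortion energy of partner A at B3LYP-D3(BJ)/def2-SVP in the gas phase, 5.8 kcal/mol, and that of partner B, 6.2 kcal/mol, are about the same. Set beside those costs stands an electronic interaction energy of -12.4 kcal/mol between the two distorted partners at the transition state at B3LYP-D3(BJ)/def2-SVP in the gas phase. And where does the path end? Over the whole step you get a reaction energy of -70.8 kcal/mol in electronic energy between the separate, relaxed molecules of the two sides at ωB97M-V/def2-TZVP//B3LYP-D3(BJ)/def2-SVP in the gas phase.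

Now the geometry of the saddle point. Take the bond at the methylene end: the optimised structure has C7-C8 at 2.49 Å at the transition state. The forecast of 2.20 Å for C7-C8 was 0.29 Å too short. The other forming bond shows C3-C1 at 2.48 Å. The forecast of 2.45 Å for C3-C1 was 0.03 Å too short, which counts as a hit. For scale, you have C7-C8 at 1.56 Å at the product end of the path and C3-C1 at 1.56 Å.

Next, the electrons. Charges are IAO charges and bond orders are Wiberg bond orders in the IAO basis, at B3LYP-D3(BJ)/def2-SVP. Watch one end of partner A: you find -0.38 e on C7 at the reactant end of the path against -0.29 e on C7 at the transition state. Its other end has -0.39 e on C3 at the reactant end of the path against -0.30 e on C3 at the transition state. In partner B you read -0.33 e on C8 at the reactant end of the path against -0.33 e on C8 at the transition state. Its substituted carbon has 0.04 e on C1 at the reactant end of the path against 0.00 e on C1 at the transition state.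

How far have the bonds come? The saddle point has a C7-C8 bond order of 0.25 and a C3-C1 bond order of 0.23. The bonds already present in the partners stand at a C7-N2 bond order of 1.35, a C8-C1 bond order of 1.65 and an N2-C3 bond order of 1.34. C7-C8 stands at 26% of its change in bond order, and C3-C1 stands at 24% of its change in bond order. At the transition state, C7-C8 and C3-C1 are about equally far along. The two forming bonds have made 25% of their change in bond order on average at the transition state. And the place of the saddle point on the path? The blind forecast that the transition state would be early holds: this is an early transition state.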